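How does this oxygen-bridged bicycle come apart, and how high is the climb?

Good question; start at the reactant end of the path and read the reaction as drawn: `COC(=O)[C:5]1=[C:7](C#N)[C@@H:3]2O[C@H:4]1[CH:8]=[CH:6]2>>COC(=O)[c:5]1[c:7](C#N)[cH:3]o[cH:4]1.[CH:6]#[CH:8]`.

In the reactant, C3 and C4 are the two bridgehead carbons. Three bridges run between them: the oxygen atom alone, the pair C7 and C5, and the pair C6 and C8. A double bond joins C7 and C5, and another joins C8 and C6. C5 carries the ester group and C7 carries the cyano group, while C6 and C8 each carry one hydrogen. C3 and C4 carry one hydrogen each as well. Each of the two-carbon bridges forms a five-membered ring with the oxygen atom and the bridgehead carbons.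

Two bonds break, C3-C6 and C4-C8, and none forms as drawn. The pair C6 and C8 leaves as `C#C`. What stays behind is `COC(=O)c1cocc1C#N`, whose five-membered ring holds the oxygen atom, with the ester group and the cyano group still on neighbouring carbons. As drawn, from left to right, this step is a retro-Diels-Alder loss of an alkyne from a 7-oxanorbornadiene to a furan.

Three questions stay open: where the transition state lies, how far the two breaking bonds have come there, and whether they change together or one after the other. For the numbers that come, energies are given in electronic energy at B3LYP-D3(BJ)/def2-SVP in the gas phase, unless something else is named, and a barrier is counted from the minimum at the reactant end of the path. For the bonds, the bond orders are of Wiberg's kind, in the IAO basis and the charges are IAO charges.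

So where does the transition state lie? The transition state lies at 52% of the stretch of the path in which the bonds change. Look at C3 and C4 there. At 52% of the stretch of the path in which the bonds change the electronic energy at B3LYP-D3(BJ)/def2-SVP in the gas phase is 37.3 kcal/mol above the minimum at the reactant end of the path, with C3-C6 at 2.17 Å (bond order 0.38), C4-C8 at 2.13 Å (0.39). The climb to this saddle point comes out as a 37.3 kcal/mol barrier in electronic energy above the minimum at the reactant end of the path at B3LYP-D3(BJ)/def2-SVP in the gas phase. Beside it stands a 41.4 kcal/mol barrier in electronic energy above the minimum at the reactant end of the path at ωB97M-V/def2-TZVP//B3LYP-D3(BJ)/def2-SVP in the gas phase.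

How far have the two breaking bonds come by then? The two breaking bonds have made 60% of their change in bond order at the transition state, on average: by that measure (under 40% early, over 60% late) it is central; where it lies on the way, in per cent of the stretch, is another measure. Do C3-C6 and C4-C8 change together or one after the other? Along the path C3-C6 and C4-C8 change together. In numbers, C3-C6 reaches half of its change at 45% of the stretch of the path in which the bonds change, and C4-C8 reaches half of its change at 46% of that stretch.

Now follow C3-C6 and C4-C8 past the saddle point. At 96% of the stretch of the path in which the bonds change the electronic energy at B3LYP-D3(BJ)/def2-SVP in the gas phase is 22.4 kcal/mol above the minimum at the reactant end of the path, with C3-C6 at 2.60 Å (bond order 0.06), C4-C8 at 2.56 Å (0.06). At 96% of that stretch the path is not yet at its end: the energy there lies 12.7 kcal/mol above the minimum at the product end of the path. The calculation finds a reaction energy of 9.7 kcal/mol in electronic energy between the minima at the two ends of the path at B3LYP-D3(BJ)/def2-SVP in the gas phase.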